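`CC/[N:3]=[C:7](\C)[O:2][C:6](=O)c1ccc(C#N)cc1`

What changes in this reaction when the ring on C6 is a 2-chlorophenyl group in one case and a 4-cyanophenyl group in the other?

Let us begin with the drawings. The 4-cyanophenyl member is `CC/[N:3]=[C:7](\C)[O:2][C:6](=O)c1ccc(C#N)cc1>>CC[N:3]([C:7](C)=[O:2])[C:6](=O)c1ccc(C#N)cc1`, and the 2-chlorophenyl member is `CC/[N:3]=[C:7](\C)[O:2][C:6](=O)c1ccccc1Cl>>CC[N:3]([C:7](C)=[O:2])[C:6](=O)c1ccccc1Cl`. In both, C6 is a carbonyl carbon that carries the aryl ring and is bonded to O2. O2 is bonded to C7, which bears a methyl group and is double-bonded to N3, and N3 carries an ethyl group. Now read across the arrow: N3-C6 forms and O2-C6 breaks. In the same step, C7-O2 rises to a double bond and C7-N3 drops to a single bond.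

The changed group therefore sits directly on a reacting atom, C6, which gains one bond and loses another. Within that group, the chlorine stands on the ring carbon next to the one bonded to C6, and the cyano group stands on the ring carbon across from it. What does this change do to the barrier, to the two bonds at C6 in the transition state, and to the end of the step?

For the numbers, energies are given in electronic energy at ωB97M-V/def2-TZVP//B3LYP-D3(BJ)/def2-SVP in the gas phase and a barrier is counted from the reactant at its lowest located minimum, unless something else is named. As for the barrier, from the 2-chlorophenyl member to the 4-cyanophenyl member the barrier in electronic energy above the reactant at its lowest located minimum at ωB97M-V/def2-TZVP//B3LYP-D3(BJ)/def2-SVP in the gas phase goes up by 2.8 kcal/mol, from 17.9 kcal/mol to 20.7 kcal/mol.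

Now look at each transition state, where bond orders are Wiberg bond orders in the IAO basis, at B3LYP-D3(BJ)/def2-SVP. Start at the carbon that carries the changed group, with N3-C6 and then O2-C6. How far has each bond come in the two members? The two members are about the same in the mean share of their change in bond order that the two forming and breaking bonds have made, the share of its change in bond order that N3-C6 has made and the share of its change in bond order that O2-C6 has made, all at the transition state. Setting the two bonds against each other within one member, at the transition state of the 4-cyanophenyl member, O2-C6 and N3-C6 are about equally far along.

How evenly do the bonds change across the pair? The calculation finds a synchronicity of 0.98 at the transition state of the 4-cyanophenyl member and a synchronicity of 0.93 at the transition state of the 2-chlorophenyl member. And where on the path does the saddle point stand? The transition state is central in both members.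

Where does the step end? In each product, N3 carries both carbonyl groups as well as the ethyl group. The reaction energy in electronic energy between the reactant and the product, each at its lowest located minimum at ωB97M-V/def2-TZVP//B3LYP-D3(BJ)/def2-SVP in the gas phase for the 4-cyanophenyl member, -13.1 kcal/mol, is higher than that for the 2-chlorophenyl member, -17.8 kcal/mol.

And the barriers from the functional that gave the geometries? The barrier in electronic energy above the reactant at its lowest located minimum at B3LYP-D3(BJ)/def2-SVP in the gas phase for the 2-chlorophenyl member, 16.4 kcal/mol, is lower than that for the 4-cyanophenyl member, 19.9 kcal/mol.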